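Read as drawn, `CCOC(=O)C[C@@:2]1([Cl:3])[N:1]=[N:7]1>>CCOC(=O)C[C:2][Cl:3].[N:1]#[N:7]` has a chlorine, Cl3, and a methylene group on C2, and the methylene group leads on to the carbonyl carbon of an ethyl ester. N1 and N7 bear nothing beyond C2 and each other.

As drawn, from left to right, this step is a loss of dinitrogen from a diazirine to a carbene.

What does the reactant hold around its reacting atoms? The molecule `CCOC(=O)C[C:2]1([Cl:3])[N:1]=[N:7]1` contains a three-membered ring of one carbon and two nitrogens. C2 is the ring carbon, and it has four neighbours: N1, N7, Cl3 and the methylene carbon. It carries no hydrogen. N1-N7 is drawn as a double bond inside the ring, and no atom on either side of the arrow carries a formal charge.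

Which bonds change between the two sides? C2-N1 and C2-N7 break, and these are the two bonds that tie the carbon to the nitrogens, so the ring is lost. N1-N7 is drawn as a triple bond on the product side. C2-Cl3 is drawn as a single bond on both sides.

Where does the ester stand in this change? The methylene group and the ethyl ester carry no reacting label, and every bond between their atoms is drawn alike on both sides of the arrow.

What is new on the product side? Two separate molecules stand there: `CCOC(=O)C[C:2][Cl:3]`, in which C2 has two neighbours, Cl3 and the methylene carbon, and `N#N`, a free molecule of the two nitrogens.

Barriers from the reactant at its lowest located minimum, in electronic energy, in the gas phase, on geometries optimised at B3LYP-D3(BJ)/def2-SVP.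

35.7 kcal/mol at B3LYP/def2-SVP, 34.4 kcal/mol at B3LYP-D3(BJ)/def2-SVP: this step's barrier moves by -1.3 kcal/mol between the two.

That move has a median of -0.3 kcal/mol in its class (53 steps computed alike) and runs from -0.9 kcal/mol to +0.6 kcal/mol in eight of ten: this step lies under the lower end of that span.

A small median move, -0.3 kcal/mol: what counts on a next step of this class computed alike is the allowance, 0.9 kcal/mol around the barrier at B3LYP/def2-SVP with the median added: it held in eight of ten or more of these steps.

For this step the sum did not come within the allowance: 35.4 kcal/mol, 1.0 kcal/mol from its barrier at B3LYP-D3(BJ)/def2-SVP; with nothing added the two barriers lie 1.3 kcal/mol apart; this step is one of the 53 steps counted.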